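I start from the drawing: `[c:2]1([NH:1][C:3](=[O:7])[C@@H:4]2[C@@H](c3cccnc3)[N:8](CC3CC3)C(c3ccccc23)=O)ccc(F)c(C#N)[cH:5]1`. I begin at the nitrile end. A cyano group and a fluorine sit side by side on a benzene ring. C5 stands between the cyano-bearing carbon and C2. C2 carries N1. N1 holds H1 and C3. C3 holds O7 and C4. C4 belongs to a six-membered ring fused to a second benzene ring. From C4 that ring runs on to a carbon bearing a pyridine ring, then to N8, then to a ring carbonyl, and back through the fused benzene ring. N8 also carries a cyclopropylmethyl group. OrbMol v2 (a neural network potential) produced both energies and geometries. My moving part is C3-N1. The step is a rotation around the bond from carbon to nitrogen of an N-aryl amide. On the nitrogen end I see C2 and H1. On the carbon end I see O7 and C4.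

The drawing leaves me questions. Which group faces O7 at each end of the motion? How far does C3-N1 stretch on the way up? Does N1 keep its three bonds in one plane? Does H1 stay near N8? Does the cyano-bearing ring tilt about C2-N1? Does the ring on C4 swing as well? What does the trip cost?

First the ends. In the starting form C2 stands on the side of O7, and in the final form H1 does. The torsion O7-C3-N1-H1 goes from about 180° in the starting form to 106° at the top of the barrier and to about 0° in the final form. The torsion angle O7-C3-N1-C2 is about -5° in the starting form, -116° at the top of the barrier and about 160° in the final form. At the top of the barrier C2 and H1 straddle the carbonyl plane and lean away from O7.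

Then the bond itself. C3-N1 passes from 1.36 Å through 1.44 Å at the top of the barrier to 1.37 Å. C3-O7 measures 1.20 Å at the top of the barrier, against 1.21 Å in the starting form and 1.22 Å in the final form. In the starting form the sum of the three bond angles at N1 is 360°, at the top of the barrier about 345°, in the final form 356°.

Now the neighbours. The distance H1···N8 is 2.2 Å in the starting form, 2.6 Å at the top of the barrier and 4.5 Å in the final form. C2-N1 turns as well on the way. The tilt about C2-N1, counted from flat, is about 15° in the starting form, about 35° at the top of the barrier and about 75° in the final form. A turn about C3-C4 comes with the motion. I keep to this one path. Just one of the two paths over the top was calculated.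

Now the energies. The potential was built to copy ωB97M-V/def2-TZVPD. I read them in one frame. Gas-phase electronic energy is meant, counted from the starting form. The second minimum sits 1.3 kcal/mol above the first. The climb takes a 14.5 kcal/mol barrier, and I read a return barrier of 13.2 kcal/mol. The path was traced from one starting conformer.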